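The reactant side shows one molecule, an isobutyl ether of a hemiacetal carbon that also carries a hydroxyl group and an aldehyde group.

`C[CH:5](C)CO[CH:7]([OH:9])[CH:1]=[O:10]>>C[C:5](C)(CO[CH:7]=[O:9])[CH2:1][OH:10]`

In the product a formate ester and a primary alcohol stand in their place. Three bonds form, O10-H9, C1-H5 and C5-C1, and three bonds break, O9-H9, C1-C7 and C5-H5.

Reactant end of the path, transition state, product end: in that order, the named atoms' IAO charges, at B3LYP-D3(BJ)/def2-SVP, in e: H9 0.34, 0.33, 0.34; O9 -0.52, -0.55, -0.44; C7 0.24, 0.31, 0.40; C1 0.23, -0.09, -0.03; H5 0.11, 0.25, 0.13; C5 -0.09, 0.08, 0.03; O10 -0.36, -0.50, -0.55.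

H5 is the hydrogen on the tertiary carbon of the isobutyl group, and in the product it sits on the former aldehyde carbon; of the three places it is at the transition state that H5 is most positive: by 0.14 e against the reactant end of the path, by 0.12 e against the product end. C1 is that aldehyde carbon, double-bonded to O10 and joined to the hemiacetal carbon C7 in the drawing, and on the way to the transition state C1 has become more negative by 0.32 e: the largest such shift among the named atoms. C5 is the tertiary carbon with two methyl groups and the methylene group of the ether at its side, and on the way to the transition state C5 has become more positive by 0.17 e: the largest such shift among the named atoms.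

The Wiberg bond orders (IAO basis, at B3LYP-D3(BJ)/def2-SVP) of the bonds that change, again at the reactant end of the path, the transition state and the product end: O10-H9 0.05, 0.64, 0.81; C1-H5 0.01, 0.57, 0.94; C5-C1 0.00, 0.44, 0.96; O9-H9 0.81, 0.22, 0.06; C1-C7 0.93, 0.56, 0.00; C5-H5 0.93, 0.29, 0.00; C7-O9 1.01, 1.42, 1.76; C1-O10 1.92, 1.15, 1.00.

The synchronicity at the transition state is 0.87: it is counted only over the bonds that form or break (O10-H9, C1-H5, C5-C1, O9-H9, C1-C7 and C5-H5), not over those that only change their order, and 1 would mean that all of them have gone through the same share of their change in bond order.

The Wiberg orders of an atom's own changing bonds, summed at the reactant end of the path, then at the transition state, then at the product end: H5 (C1-H5 and C5-H5): 0.94, 0.86, 0.94, with less than 0.10 between the three; C1 (C1-H5, C5-C1, C1-C7 and C1-O10): 2.86, 2.72, 2.90, with its lowest value at the transition state; C5 (C5-C1 and C5-H5): 0.93, 0.73, 0.96, with its lowest value at the transition state.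

Where a labelled carbon or hydrogen atom with two or more changing bonds is more positive at the transition state than at either end of the path, the sum of these bonds' orders is lowest at the transition state, by 0.10 or more against both ends, in 84 of every 100 such atoms in the steps computed for this set as this one was, neither lowest nor highest by that much in 15, and highest in 1; H5 belongs to the 15 in which it is neither.

For this exchange of hydrogen H5 and carbon C1 at C5, with hydrogen H9 passing between the two oxygen atoms, the calculation gives a barrier in electronic energy above the minimum at the reactant end of the path at ωB97M-V/def2-TZVP//B3LYP-D3(BJ)/def2-SVP in the gas phase that comes to 77.5 kcal/mol.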